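`CC(=O)[C:6]1=[CH:7][CH:1]=[CH:4][C@H:2]1[Si:8](C)(C)C>>CC(=O)[C:6]1([Si:8](C)(C)C)[CH:7]=[CH:1][CH:4]=[CH:2]1`

`C[Si:8](C)(C)[C@@H:2]1[CH:4]=[CH:1][CH:7]=[C:6]1F>>C[Si:8](C)(C)[C:6]1(F)[CH:2]=[CH:4][CH:1]=[CH:7]1`

One class holds both reactions shown: taken from left to right as drawn, either one is a [1,5]-sigmatropic shift of a silyl group around a cyclopentadiene ring.

One group tells the two reactions apart: where the acetyl member has an acetyl group on C6, the fluoro member has a fluorine atom. In the acetyl member the carbonyl carbon of that group is the atom bonded to C6. On the left-hand side of each reaction stands a five-membered carbon ring made up of C6, C7, C1, C4 and C2. C2 carries one hydrogen and the trimethylsilyl group, attached through Si8. On the right-hand side stands an isomer with Si8 attached to C6. The right-hand side has a new Si8-C6 bond, and Si8-C2 is lost. In the ring, C2-C4 rises to a double bond, C7-C1 rises to a double bond, C6-C7 drops to a single bond and C1-C4 drops to a single bond. The changed group sits directly on C6, an atom whose bonds change, on both sides. On the left-hand side, the neighbouring ring carbon C2 holds the silyl group. On the right-hand side, the silyl group and the changed group share C6, and that carbon has four single bonds.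

Reaction energies are ranked with their signs, the more negative being the lower, and not ranked at 1.0 kcal/mol or less apart; either member's reaction energy is a difference between the reactant and the product, each at its lowest located minimum: right-hand side less left-hand side; gas phase and electronic energy are common to the four reaction energies; structures are not part of the comparison: reactants and products are those optimised at B3LYP-D3(BJ)/def2-SVP for both levels.

At B3LYP-D3(BJ)/def2-SVP the acetyl member shows a reaction energy of 5.4 kcal/mol, the fluoro member one of 8.9 kcal/mol; the acetyl member's reaction energy is the lower of the two, by 3.5 kcal/mol.

Taken at ωB97M-V/def2-TZVP, the reaction energy is 3.2 kcal/mol in the acetyl member's case and 8.0 kcal/mol in the fluoro member's: the acetyl member is lower in reaction energy by 4.8 kcal/mol.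

The fluoro member's reaction energy less the acetyl member's equals the energy of an exchange on paper, in which the fluoro member's reaction runs forwards and the acetyl member's backwards.

As the level changes, the acetyl member's reaction energy shifts by -2.2 kcal/mol, the fluoro member's by -0.9 kcal/mol: the difference goes from +3.5 kcal/mol to +4.8 kcal/mol, a change of 1.3 kcal/mol.

The count for this class covers 132 pairs built from 107 reactions: a pair's difference changes by a median of 0.9 kcal/mol, against 0.9 kcal/mol for a reaction energy alone, both as sizes; in eight pairs out of ten the change is 1.6 kcal/mol or less; a lower member can be named at B3LYP-D3(BJ)/def2-SVP in 112 pairs: at ωB97M-V/def2-TZVP the same member is lower in 106, the other in none, and the call is too close in 6; this pair was itself counted.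

For a pair of the class that was not counted, the difference at B3LYP-D3(BJ)/def2-SVP serves as the estimate at ωB97M-V/def2-TZVP, to within 1.6 kcal/mol eight times out of ten; of the 112 ranked pairs the ranking survives in 106; single reaction energies are shifted no more than differences in this class: 0.9 kcal/mol against 0.9 kcal/mol in the median; whether either level is right in itself, these counts do not say.

In this pair the difference changes by 1.3 kcal/mol, within the rule's 1.6 kcal/mol; the acetyl member stays the lower member, at B3LYP-D3(BJ)/def2-SVP and at ωB97M-V/def2-TZVP.

How often such an estimate holds was counted on some computed cases of the class; for further cases it may hold less often.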